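`C[C:4](=O)[CH:1](N)[C:9](C)(C)[OH:7]`

As drawn, C1 carries an amino group, a hydrogen and the acetyl group, joined through its carbonyl carbon C4. Next door, C9 carries two methyl groups and the hydroxyl oxygen O7. The reaction is `C[C:4](=O)[CH:1](N)[C:9](C)(C)[OH:7]>>C[C:4](=O)[C:9](C)(C)[CH:1](N)[OH:7]`. Comparing the two sides, the acetyl group has moved from C1 to C9 and the hydroxyl group from C9 to C1. C9-C4 and C1-O7 form, and C1-C4 and C9-O7 break. The reacting atoms make a ring of four atoms at the transition state.

The forecaster expected the amino group on C1 to decide the timing. The forecaster reasoned that stretching C1-C4 would pull electron density toward the acetyl group and leave cationic character on C1 for the nitrogen lone pair to stabilize. C9 should get no such help from its two methyl groups and its hydroxyl. C1-C4 should therefore loosen before C9-C4 forms. The path should then run in two stages, with C9-C4 and C1-O7 forming in a second phase. The forecaster reasoned that two bonds partly broken at once would make the step costly, and that the amino and carbonyl groups should lower the cost only somewhat. Breaking and forming should roughly balance at the saddle, which should put the transition state in the centre.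

For the numbers, energies are given in electronic energy at B3LYP-D3(BJ)/def2-SVP in the gas phase, unless something else is named, and a barrier is counted from the minimum at the reactant end of the path. Likewise, bond orders are Wiberg bond orders in the IAO basis. Take C1-C4 and C9-O7, the two bonds that break, and the gaps at C9-C4 and C1-O7 where the new bonds form. 3% into the stretch of the path in which the bonds change, the electronic energy at B3LYP-D3(BJ)/def2-SVP in the gas phase stands at 28.0 kcal/mol above the minimum at the reactant end of the path; C9-C4 is 2.58 Å long (bond order 0.01), C1-O7 is 2.45 Å long (0.02), C1-C4 is 1.80 Å long (0.80), C9-O7 is 1.61 Å long (0.87).

Where does the transition state lie? The transition state comes at 47% of the stretch of the path in which the bonds change. On its position, the blind forecast that the transition state would be central holds: the four forming and breaking bonds have made 49% of their change in bond order at the transition state, on average: by that measure (under 40% early, over 60% late) it is central; where it lies on the way, in per cent of the stretch, is another measure.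

How high is the saddle? The calculation gives a barrier of 94.4 kcal/mol in electronic energy above the minimum at the reactant end of the path at ωB97M-V/def2-TZVP//B3LYP-D3(BJ)/def2-SVP in the gas phase. The path itself comes with a barrier of 89.7 kcal/mol in electronic energy above the minimum at the reactant end of the path at B3LYP-D3(BJ)/def2-SVP in the gas phase. The blind forecast of 55.0 kcal/mol for the barrier in electronic energy above the minimum at the reactant end of the path at B3LYP-D3(BJ)/def2-SVP in the gas phase came out 34.7 kcal/mol too low.

Do the bonds change together or one after the other? Along the path C1-C4 changes before C1-O7, and along the path C9-O7 changes before C9-C4. For the two bonds that break, C1-C4 reaches half of its change at 33% of the stretch of the path in which the bonds change, and C9-O7 reaches half of its change at 35% of that stretch. For the two new bonds, C9-C4 reaches half of its change at 58% of that stretch, and C1-O7 reaches half of its change at 66% of that stretch. As for the sequence at C4, the blind forecast that C1-C4 would change before C9-C4 along the path has the numbers leaning in its favour: they put C1-C4 ahead, though not by enough on every measure for a firm call. The forecast that the path would run in two stages does not hold: the path runs in one stage.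

Then the bonds to watch are the new ones, C9-C4 and C1-O7. 76% into the stretch of the path in which the bonds change, the electronic energy at B3LYP-D3(BJ)/def2-SVP in the gas phase stands at 53.9 kcal/mol above the minimum at the reactant end of the path; C9-C4 is 1.93 Å long (bond order 0.71), C1-O7 is 1.96 Å long (0.61), C1-C4 is 2.48 Å long (0.02), C9-O7 is 2.38 Å long (0.02). At 76% of that stretch the path is not yet at its end: the energy there lies 57.2 kcal/mol above the minimum at the product end of the path. A reaction energy of -3.3 kcal/mol in electronic energy between the minima at the two ends of the path at B3LYP-D3(BJ)/def2-SVP in the gas phase.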